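`[N-:2]=[N+:9]=[O:6].CCC/[CH:5]=[CH:7]/C`

I start with the ring of five reacting atoms at the saddle point, N2, N9, O6, C7 and C5, in this step: `[N-:2]=[N+:9]=[O:6].CCC/[CH:5]=[CH:7]/C>>CCC[C@@H:5]1[N:2]=[N:9][O:6][C@H:7]1C`. The step drawn here, read from left to right, is a 1,3-dipolar cycloaddition of nitrous oxide to an alkene.

I read the bonds off the drawing. O6-C7 forms. N2-C5 forms. Those are two new bonds. C7-C5 drops to a single bond. O6-N9 drops to a single bond. The propyl chain stays on C5 and the methyl group stays on C7.

Now the structures. I take the saddle point and the minima on both sides as optimised at B3LYP-D3(BJ)/def2-SVP. Every other level in this text is a single point on those structures. Two questions stand open. How high is the barrier at the geometry's own level? How far does that number differ from level to level?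

Unless something else is named, barriers are counted from the separated molecules and given in electronic energy, in the gas phase, at B3LYP-D3(BJ)/def2-SVP. The calculation finds a barrier of 22.7 kcal/mol at B3LYP-D3(BJ)/def2-SVP in the gas phase, in electronic energy, above the separated molecules. For the whole step I note a reaction energy of -9.6 kcal/mol at B3LYP-D3(BJ)/def2-SVP in the gas phase, in electronic energy, between the separate, relaxed molecules of the two sides.

I go on to the single points, one functional after another, one basis set after another. I begin with the first of them. The step has a barrier of 26.1 kcal/mol at B3LYP/6-31G(d)//B3LYP-D3(BJ)/def2-SVP in the gas phase, in electronic energy, above the separated molecules. Its balance is a reaction energy of -10.0 kcal/mol at B3LYP/6-31G(d)//B3LYP-D3(BJ)/def2-SVP in the gas phase, in electronic energy, between the separate, relaxed molecules of the two sides. What is the shift? Going from B3LYP-D3(BJ)/def2-SVP to B3LYP/6-31G(d)//B3LYP-D3(BJ)/def2-SVP, in electronic energy in the gas phase, raises the barrier, counted from the separated molecules, by 3.4 kcal/mol.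

Another basis set comes next. Now I write down a barrier of 28.4 kcal/mol at B3LYP/def2-SVP//B3LYP-D3(BJ)/def2-SVP in the gas phase, in electronic energy, above the separated molecules. Beside it stands a reaction energy of -5.4 kcal/mol at B3LYP/def2-SVP//B3LYP-D3(BJ)/def2-SVP in the gas phase, in electronic energy, between the separate, relaxed molecules of the two sides. I note the shift. Going from B3LYP-D3(BJ)/def2-SVP to B3LYP/def2-SVP//B3LYP-D3(BJ)/def2-SVP, in electronic energy in the gas phase, raises the barrier, counted from the separated molecules, by 5.7 kcal/mol.

The next functional comes now. I get a barrier of 25.8 kcal/mol at PBE0-D3(BJ)/def2-TZVP//B3LYP-D3(BJ)/def2-SVP in the gas phase, in electronic energy, above the separated molecules. The two sides of the step differ by a reaction energy of -12.6 kcal/mol at PBE0-D3(BJ)/def2-TZVP//B3LYP-D3(BJ)/def2-SVP in the gas phase, in electronic energy, between the separate, relaxed molecules of the two sides. Once more the shift. Going from B3LYP-D3(BJ)/def2-SVP to PBE0-D3(BJ)/def2-TZVP//B3LYP-D3(BJ)/def2-SVP, in electronic energy in the gas phase, raises the barrier, counted from the separated molecules, by 3.1 kcal/mol.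

Two levels remain. I take one of them now. This single point yields a barrier of 30.7 kcal/mol at ωB97X-D/def2-TZVP//B3LYP-D3(BJ)/def2-SVP in the gas phase, in electronic energy, above the separated molecules. The product side comes with a reaction energy of -10.1 kcal/mol at ωB97X-D/def2-TZVP//B3LYP-D3(BJ)/def2-SVP in the gas phase, in electronic energy, between the separate, relaxed molecules of the two sides. I commit the shift to the page. Going from B3LYP-D3(BJ)/def2-SVP to ωB97X-D/def2-TZVP//B3LYP-D3(BJ)/def2-SVP, in electronic energy in the gas phase, raises the barrier, counted from the separated molecules, by 8.0 kcal/mol.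

The last one comes now. There I find a barrier of 28.2 kcal/mol at ωB97M-V/def2-TZVP//B3LYP-D3(BJ)/def2-SVP in the gas phase, in electronic energy, above the separated molecules. The step as a whole has a reaction energy of -14.3 kcal/mol at ωB97M-V/def2-TZVP//B3LYP-D3(BJ)/def2-SVP in the gas phase, in electronic energy, between the separate, relaxed molecules of the two sides. One shift is left. Going from B3LYP-D3(BJ)/def2-SVP to ωB97M-V/def2-TZVP//B3LYP-D3(BJ)/def2-SVP, in electronic energy in the gas phase, raises the barrier, counted from the separated molecules, by 5.5 kcal/mol.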